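`C[C:12]1(C)[C:3](=O)[O:1][C:8]1(O)O` is the starting structure of the first reaction, and `[H]/N=C/[N:6]([NH2:2])[CH:10](N)[NH2:11]` is that of the second reaction. Nothing about either is taken on trust here: count the atoms off the drawings. The first holds five carbons and four oxygens. Four of those atoms make up a ring, and they run C12, C3, O1, C8 round it. C12 carries two methyl groups. C3 carries an oxygen through a double bond, a carbonyl group, and is linked through the ring oxygen O1 to C8. C8 carries two hydroxyl groups and is bonded back to C12. The carbonyl group and O1 make an ester link inside the ring, which gives a lactone of four ring members. Hydrogens sit in two places alone: six on the methyl groups and two on the hydroxyl groups. That makes eight bonds to hydrogen, and every one can be recounted from the drawing.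

The second structure has neither a ring nor an oxygen: two carbons and five nitrogens stand in a branched open chain. N6 is the branching point. It bears three groups: an imine group, drawn as a carbon-nitrogen double bond with one hydrogen on each of its two atoms; the nitrogen N2; and the carbon C10. N2 carries two hydrogens, and H2 is one of them. C10 carries one hydrogen and two amino groups, and the nitrogen of one of these is N11. Count here too: two hydrogens on N2, two on N11, two on the other amino group, one on C10 and two on the imine group. That makes nine bonds to hydrogen.

Now the whole of each change, taken in turn: the first reaction is `C[C:12]1(C)[C:3](=O)[O:1][C:8]1(O)O>>O[C:8](O)=[O:1].C[C:12](C)=[C:3]=O`. Take nothing from the arrow alone and read the bonds. Two bonds break. C8-C12 breaks and C3-O1 breaks. They lie on opposite sides of the ring, so the ring parts into two pairs of atoms. C12-C3 rises to a double bond. C8-O1 rises to a double bond. Every pair of atoms bonded in the products was already bonded in the reactant: the list of new links is empty. At the transition state C12, C3, O1 and C8 form a ring of four atoms, the same four as in the drawn ring. What is there at the end that was not there at the start? One product is carbonic acid: C8 keeps its two hydroxyl groups and O1 is now its doubly bonded oxygen. The other is dimethylketene: C3 now has two double bonds, one to C12 and one to its carbonyl oxygen, and the two methyl groups stay on C12. All eight hydrogens stay on the atoms that held them.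

The second reaction is `[H]/N=C/[N:6]([NH2:2])[CH:10](N)[NH2:11]>>[H]/N=C/[N+:6](=[N:2]/[H])[CH-:10]N.[NH3:11]`. Here a hydrogen does change its neighbour. N2-H2 breaks, C10-N11 breaks, and N11-H2 forms. In the reactant N2 and N11 stand three bonds apart, through N6 and C10. N11 departs carrying H2 and its own two hydrogens, as ammonia. Left behind is a molecule with formal charges on it: a plus on N6 and a minus on C10. The two nitrogens that a single bond joined in the reactant are drawn with a double bond between them in the product, and the outer one keeps one hydrogen. The imine group and the remaining amino group pass through as they were, and C10 keeps its hydrogen. Nine bonds to hydrogen stand at the end as well, and one of them joins a new pair of atoms.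

Now lay the two reactions side by side. The first begins in a ring, the second in an open chain. The first is built from carbon, oxygen and hydrogen, the second from carbon, nitrogen and hydrogen. The first ends in two products drawn without formal charges, the second in ammonia and a molecule with a plus and a minus drawn on it. In the first a ring parts across, and in the second a small molecule departs from a chain. The drawings differ in much else besides. On the drawings, one or more of the bonds that form or break in the second reaction end at a hydrogen atom, in the first reaction none does; both start from one molecule and end as more than one; the two are paired because their electronic barriers lie within 5.0 kcal/mol, their heavy atoms within three, they share no molecule and are not of one class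

Each barrier is counted from the minimum at the reactant end of the path; all stand at ωB97M-V/def2-TZVP on geometries from B3LYP-D3(BJ)/def2-SVP in the gas phase. Temperature 298.15 K; zero-point and thermal terms from a frequency calculation at B3LYP-D3(BJ)/def2-SVP. The barrier of the first reaction, kind by kind, in kcal/mol: 47.9 (electronic energy), 46.0 (with zero-point energy), 46.0 (enthalpy), 45.9 (free energy, harmonic, 1 atm), 45.8 (free energy, low modes after Grimme, 1 M). From electronic energy to free energy, the second reaction's barrier in kcal/mol reads 49.3 (electronic energy), 44.6 (zero-point energy added), 44.6 (enthalpy), 44.7 (free energy, harmonic, 1 atm), 44.7 (free energy, low modes after Grimme, 1 M). Moving the standard state from 1 atm to 1 M leaves both free-energy barriers as they are: in each reaction one species goes in and one saddle point comes out. The low modes' treatment after Grimme moves the first reaction's barrier by -0.1 and the second's by 0.0 kcal/mol in the last step, apart from the standard state.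

In electronic energy the second reaction's barrier is the higher by 1.4 kcal/mol; in free energy (low modes after Grimme, 1 M) the first reaction's is, by 1.1 kcal/mol: the order has turned round. Zero-point energy changes the first reaction's barrier less the second's by +2.8, the step to enthalpy by 0.0, the step to free energy by -0.2 and the last step by -0.1 kcal/mol: +2.5 kcal/mol in all, from -1.4 kcal/mol in electronic energy to +1.1 kcal/mol in free energy (low modes after Grimme, 1 M); a plus raises the first reaction's barrier against the second's. Of the four steps zero-point energy moves the gap most; among pairs of this kind (a hydrogen at the changing bonds in one reaction alone; both from one molecule to more than one) drawn as this one is, computed alike, in which one step leads at all, it is that step in 81 of every 100. Adding zero-point energy moves the second reaction's barrier by -4.7 and the first reaction's by -1.9 kcal/mol: the second reaction's step is the lower by 2.8 kcal/mol. N2-H2 sits at the outer end of the nitrogen-nitrogen link, on N2, one bond out from the branching point N6. The first reaction has eight modes above 2,500 cm-1 in the reactant and eight at the saddle point; the second has nine and eight; in both the first count equals the number of bonds to hydrogen atoms; N2-H2, the one bond to hydrogen that breaks in the second reaction, stands beside one such mode that is missing at its saddle point; the first reaction has no bond to hydrogen that breaks and keeps every such mode. For the bonds to hydrogen counted off the two drawings, and for everything else, the modes above 2,500 cm-1 move the first reaction's barrier by -0.5 and the second's by -4.8 kcal/mol: the second reaction's part is the lower by 4.3 kcal/mol; all other modes together move the first's by -1.4 and the second's by +0.1 kcal/mol. Of our two reactions, the second moves a hydrogen between two nitrogens, and as in 82 of 100 pairs of this kind, the reaction with a hydrogen among the atoms whose bonds form or break has the lower zero-point step; this share is counted over all pairs of the kind, and asks only which zero-point step is the lower. Stretches of bonds to hydrogen make up the modes above 2,500 cm-1; the second reaction's saddle point has one such stretch fewer than the reactant, that of the bond to hydrogen that breaks, and that stretch's zero-point energy comes off the barrier; all other modes together take back 1.5 kcal/mol of the 4.3 kcal/mol that the modes above 2,500 cm-1 put between the two zero-point steps.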